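`FC(F)[CH2:5][OH:8].C/[N:2]=[CH:3]/C1CCC1>>FC(F)[CH:5]=[O:8].C[NH:2][CH2:3]C1CCC1`

`FC(F)[CH2:5][OH:8].CC(C)(C)/[CH:3]=[N:2]/C>>FC(F)[CH:5]=[O:8].CC(C)(C)[CH2:3][NH:2]C`

The two reactions drawn here belong to one class: read from left to right, each is an uncatalysed transfer of two hydrogens from an alcohol to an imine.

The alcohol is the same in the cyclobutyl member and the tert-butyl member: an ethanol whose carbon next to C5 carries two fluorines, with H5 on C5 and H8 on O8. The imine has the same core in both, a double bond between N2 and C3, a methyl group on N2 and one hydrogen on C3. The bond changes are also the same. H5 moves from C5 to C3, and H8 moves from O8 to N2. Thus H5-C3 and H8-N2 form, while H5-C5 and O8-H8 break. C5-O8 rises to a double bond, and C3-N2 drops to a single bond. The one group that is changed stands on C3, directly on a reacting atom that takes up H5. In the cyclobutyl member it is a ring of four carbons, joined to C3 through one ring carbon. In the tert-butyl member it is a carbon with three methyl groups, joined to C3 through that central carbon. One product of both reactions is difluoroacetaldehyde. The other is a secondary amine: N2 carries the former H8 and its methyl group, and C3 is now a methylene that still holds the changed group.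

Each structure is the one optimised at B3LYP-D3(BJ)/def2-SVP, whatever the level of its energy; both members' barriers are counted from the separated molecules; the numbers compared are electronic energies in the gas phase; gaps of 1.0 kcal/mol or less are left uncalled.

The cyclobutyl member comes to a barrier of 22.8 kcal/mol at B3LYP/def2-SVP, the tert-butyl member to one of 24.4 kcal/mol; the cyclobutyl member's is the lower by 1.6 kcal/mol.

The cyclobutyl member's barrier stands at 16.2 kcal/mol and the tert-butyl member's at 16.4 kcal/mol at B3LYP-D3(BJ)/def2-SVP; the gap, 0.2 kcal/mol, is too close to call.

Set against B3LYP/def2-SVP, B3LYP-D3(BJ)/def2-SVP moves the cyclobutyl member's barrier by -6.6 kcal/mol and the tert-butyl member's by -8.0 kcal/mol; the tert-butyl member's barrier less the cyclobutyl member's makes a gap of +1.6 kcal/mol before the change and of +0.2 kcal/mol after, a move of 1.4 kcal/mol.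

Among 192 counted pairs that 189 reactions of the class form, 6.5 kcal/mol is the median size of a barrier's move and 0.3 kcal/mol that of a gap's; eight of ten gaps move by 0.9 kcal/mol or less; taken over the 99 pairs whose gap is called at B3LYP/def2-SVP: the same order at B3LYP-D3(BJ)/def2-SVP in 89, the other order in none, too close to call in 10; the class's count takes in this pair too.

As for a further pair of this class, the gap at B3LYP/def2-SVP stands for the gap at B3LYP-D3(BJ)/def2-SVP, give or take 0.9 kcal/mol in eight cases of ten; the barriers themselves move at least twice as far: 6.5 kcal/mol in the median against 0.3 kcal/mol; none of these numbers says how accurate either level is.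

Here the gap moves by 1.4 kcal/mol, which is beyond the allowance of 0.9 kcal/mol; the order of the two is called at B3LYP/def2-SVP and too close to call at B3LYP-D3(BJ)/def2-SVP.

How often such an estimate holds was counted on some computed cases of the class; for further cases it may hold less often.

On the same geometries the more reliable ωB97M-V/def2-TZVP gives barriers of 26.9 kcal/mol for the cyclobutyl member and 27.8 kcal/mol for the tert-butyl member.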